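On seeing `C[N:9]([C:2]#N)[N:6]=[O:1]` beside `C/[N:9]=[N+:6](\[O-:1])[C:2]#N`, the forecaster thought of a shift of the cyano group from one nitrogen to its neighbour. The drawn structures say this much. In the reactant, N9 carries a methyl group, the cyano carbon C2 and the nitroso nitrogen N6, and N6 is doubly bonded to O1. In the product, C2 sits on N6, which is drawn with a positive formal charge, and O1 is drawn with a negative one. N9-C2 breaks. N6-C2 forms. N9-N6 rises to a double bond, and N6-O1 drops to a single bond. With its labels the step reads `C[N:9]([C:2]#N)[N:6]=[O:1]>>C/[N:9]=[N+:6](\[O-:1])[C:2]#N`.

The forecaster reasoned that nothing outside the triangle of N9, N6 and C2 makes or breaks a bond. The transition state should then be a bridged three-membered arrangement. The forecaster pictured C2 above the middle of the nitrogen-nitrogen bond, partly bonded to both nitrogens. It reasoned that a linear cyano carbon could take up electron density while it bridges. A shift across two neighbouring heteroatoms was nevertheless expected to be electronically demanding. The forecaster judged that the methyl group on N9 and the nitroso group would each help somewhat, so that the barrier should stop short of the extreme. The forecaster assumed that the product would differ only moderately from the reactant in energy, and it assumed that C2 would be shared about equally between the two nitrogens. The saddle point should therefore lie in the middle of the path. The forecaster argued that the old bond would have to stretch a good deal before the new one could take over. Both contacts to C2 were accordingly expected to be long, and the forming contact was expected to be the longer of the two.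

The calculation can now be followed in the same sequence, geometry before energy. Three of the four labelled atoms, N9, N6 and C2, form the ring at the saddle point, and N6-O1 lies outside it. As for the course of the shift, the path runs in one stage. The bond being made is the place to start, and the optimised saddle point has N6-C2 at 1.50 Å at the transition state. The forecast of 1.95 Å for N6-C2 is 0.45 Å longer than the calculated value. For reference, the finished bond is found as N6-C2 at 1.40 Å at the product end of the path. The bond being given up starts as N9-C2 at 1.34 Å at the reactant end of the path. At the top of the path the structure shows N9-C2 at 1.65 Å at the transition state. Concerning this distance, the forecast of 1.85 Å for N9-C2 is 0.20 Å longer than the calculated value.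

How far the electrons have moved is a separate question from the distances, and it needs a convention: the charges are IAO charges and the bond orders are of Wiberg's kind, in the IAO basis, at B3LYP-D3(BJ)/def2-SVP. In the triangle the analysis yields an N6-C2 bond order of 0.73 at the transition state and an N9-C2 bond order of 0.55. Around them stand an N9-N6 bond order of 1.26 and an N6-O1 bond order of 1.51. Expressed as progress, the two forming and breaking bonds have made 64% of their change in bond order on average. On where the saddle point lies along the path, the blind forecast that the transition state would be central does not hold: the saddle point is late.

The energies remain. Their convention is as follows: barriers are counted from the minimum at the reactant end of the path; unless something else is named they are given in electronic energy, in the gas phase, at ωB97M-V/def2-TZVP//B3LYP-D3(BJ)/def2-SVP. Between its two ends the step has a reaction energy in electronic energy between the minima at the two ends of the path at ωB97M-V/def2-TZVP//B3LYP-D3(BJ)/def2-SVP in the gas phase that comes to 21.8 kcal/mol. The climb to the three-membered saddle point comes out as a barrier of 70.3 kcal/mol in electronic energy above the minimum at the reactant end of the path at ωB97M-V/def2-TZVP//B3LYP-D3(BJ)/def2-SVP in the gas phase. The blind forecast of 39.0 kcal/mol for the barrier in electronic energy above the minimum at the reactant end of the path at ωB97M-V/def2-TZVP//B3LYP-D3(BJ)/def2-SVP in the gas phase lies 31.3 kcal/mol under the calculated value.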